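`COc1ccc([C:7](=[O:5])[CH2:9][B:4](C)C)cc1>>COc1ccc([C:7]([O:5][B:4](C)C)=[CH2:9])cc1`

`C[B:4](C)[CH2:9][C:7](c1c(F)c(F)c(F)c(F)c1F)=[O:5]>>C[B:4](C)[O:5][C:7](c1c(F)c(F)c(F)c(F)c1F)=[CH2:9]`

Each of the two reactions drawn here, read from left to right, is a 1,3-shift of boron from carbon to oxygen in an alpha-boryl ketone.

The single change between the two structures is the group on C7: a benzene ring with a methoxy group para to C7 in the 4-methoxyphenyl member, and a benzene ring with fluorine on all five remaining ring carbons in the pentafluorophenyl member. Each reactant is a ketone. C7 is the carbonyl carbon, double-bonded to O5 and singly bonded to the ring and to the methylene carbon C9. C9 also bears the boron atom B4, which carries two methyl groups. In both reactions B4-O5 forms and B4-C9 breaks, and the two methyl groups stay on boron. C7-O5 drops to a single bond, and C9-C7 rises to a double bond. The varied group is attached directly to C7, an atom that keeps the same three neighbours in the drawing. C7 stands next to O5, which gains the bond to boron, and next to C9, which loses it. The methoxy group and the fluorines stand on ring carbons beyond the point of attachment. In each product C9 is a terminal methylene group, and O5 links C7 to the dimethylboryl group.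

The kind of energy and the level stay the same throughout: electronic energy, at B3LYP-D3(BJ)/def2-SVP; the energies in both media rest on the geometries optimised in the gas phase; the zero of both barriers is the reactant at its lowest located minimum; gaps of 1.0 kcal/mol or less are left uncalled.

In the gas phase one finds a barrier of 8.3 kcal/mol for the 4-methoxyphenyl member and of 12.2 kcal/mol for the pentafluorophenyl member: the 4-methoxyphenyl member has the lower barrier, by 3.9 kcal/mol.

In a conductor-like polarizable continuum model of toluene the barrier is 9.1 kcal/mol for the 4-methoxyphenyl member and 12.8 kcal/mol for the pentafluorophenyl member, a gap of 3.7 kcal/mol with the 4-methoxyphenyl member as the lower.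

From the gas phase to the conductor-like model of toluene the 4-methoxyphenyl member's barrier moves by +0.8 kcal/mol and the pentafluorophenyl member's by +0.6 kcal/mol; taken as the pentafluorophenyl member's barrier less the 4-methoxyphenyl member's, the gap is +3.9 kcal/mol in the gas phase and +3.7 kcal/mol in the conductor-like model of toluene, a move of 0.2 kcal/mol.

Across 30 counted pairs of 35 reactions in this class, barriers move by 0.5 kcal/mol in the median, gaps by 0.3 kcal/mol, each taken without its sign; in eight of ten pairs the gap moves by 0.8 kcal/mol at most; where the gap is called in the gas phase, in 23 pairs, the order holds in the conductor-like model of toluene in 22, turns in none and is too close to call in 1; the class's count takes in this pair too.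

For a further pair of this class, the estimate of the gap in the conductor-like model of toluene is the gap in the gas phase, to within 0.8 kcal/mol in eight cases of ten; against a gap's 0.3 kcal/mol, a barrier's own median move is 0.5 kcal/mol: more, but not twice as much; what is counted is what the change of medium does to a pair's gap, not the error of the continuum model.

This pair's own move of the gap, 0.2 kcal/mol, lies within the 0.8 kcal/mol that covers eight cases of ten; the 4-methoxyphenyl member has the lower barrier in the gas phase and in the conductor-like model of toluene alike: the order holds.

How often such an estimate holds was counted on some computed cases of the class; for further cases it may hold less often.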